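The ring of atoms in which the bonds change is what I look for, and the drawn reaction shows where it lies: `C=C[N:7]=[N+:4]=[N-:2].CC(C)[C:5](C)=[CH2:8]>>C=C[N:7]1[N:4]=[N:2][CH2:8][C@@:5]1(C)C(C)C`. At the saddle point the reacting atoms N7, N4, N2, C8 and C5 form a ring of five atoms. Reading the structures, N7, the azide nitrogen that carries the vinyl group, must bond to C5, the alkene carbon with the methyl and isopropyl groups. N2, the other end of the azide, must bond to C8, the methylene end of the alkene. Two bonds form, N7-C5 and N2-C8. C5-C8 drops to a single bond. N7-N4 drops to a single bond as well. The step drawn here, read from left to right, is a 1,3-dipolar cycloaddition of an azide to an alkene.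

As someone who makes molecules, I ask two things of this step. How high is the barrier? And how far does that number differ from one level to another on the same structures?

The saddle point and the minima on both sides were optimised at B3LYP-D3(BJ)/def2-SVP, and the other levels here are single points on those geometries. What follows is electronic energy at B3LYP-D3(BJ)/def2-SVP in the gas phase, with each barrier counted from the separated molecules, wherever nothing else is named. Starting there, the calculation has a barrier of 12.4 kcal/mol at B3LYP-D3(BJ)/def2-SVP in the gas phase, in electronic energy, above the separated molecules. The step as a whole, from the two starting molecules to `C=CN1N=NC[C@@]1(C)C(C)C`, carries a -29.6 kcal/mol reaction energy at B3LYP-D3(BJ)/def2-SVP in the gas phase, in electronic energy, between the separate, relaxed molecules of the two sides.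

The next single point changes the basis set alone. Here the climb comes out as a barrier of 16.6 kcal/mol at B3LYP-D3(BJ)/def2-TZVP//B3LYP-D3(BJ)/def2-SVP in the gas phase, in electronic energy, above the separated molecules. For the whole step the figure is a -23.0 kcal/mol reaction energy at B3LYP-D3(BJ)/def2-TZVP//B3LYP-D3(BJ)/def2-SVP in the gas phase, in electronic energy, between the separate, relaxed molecules of the two sides. With B3LYP-D3(BJ)/def2-SVP as the reference, B3LYP-D3(BJ)/def2-TZVP//B3LYP-D3(BJ)/def2-SVP gives a barrier, counted from the separated molecules, that is 4.2 kcal/mol higher, in electronic energy in the gas phase.

Another single point follows on the same structures. Its climb comes to a barrier of 19.4 kcal/mol at B3LYP/6-31G(d)//B3LYP-D3(BJ)/def2-SVP in the gas phase, in electronic energy, above the separated molecules. The whole step then carries a -21.9 kcal/mol reaction energy at B3LYP/6-31G(d)//B3LYP-D3(BJ)/def2-SVP in the gas phase, in electronic energy, between the separate, relaxed molecules of the two sides. With B3LYP-D3(BJ)/def2-SVP as the reference, B3LYP/6-31G(d)//B3LYP-D3(BJ)/def2-SVP gives a barrier, counted from the separated molecules, that is 7.0 kcal/mol higher, in electronic energy in the gas phase.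

One more single point closes the series. On these structures the climb is a barrier of 19.3 kcal/mol at ωB97M-V/def2-TZVP//B3LYP-D3(BJ)/def2-SVP in the gas phase, in electronic energy, above the separated molecules. The whole step carries a -32.4 kcal/mol reaction energy at ωB97M-V/def2-TZVP//B3LYP-D3(BJ)/def2-SVP in the gas phase, in electronic energy, between the separate, relaxed molecules of the two sides. With B3LYP-D3(BJ)/def2-SVP as the reference, ωB97M-V/def2-TZVP//B3LYP-D3(BJ)/def2-SVP gives a barrier, counted from the separated molecules, that is 6.9 kcal/mol higher, in electronic energy in the gas phase.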